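I start with what the forecaster could see. It could see two structures, the bonds that change, the level and the medium. It could see no number of the calculation: no length, no energy, no charge. I take the same seat and begin from the drawing.

The step is drawn like this: `Cc1ccc([N:2]=[N+:5]=[N-:1])cc1.CO[C:8]#[CH:6]>>CO[c:8]1[n:1][n:5][n:2](-c2ccc(C)cc2)[cH:6]1`.

The step drawn here, read from left to right, is a 1,3-dipolar cycloaddition of an azide to an alkyne.

Partner A is `Cc1ccc([N:2]=[N+:5]=[N-:1])cc1`, which bears N1, N2 and N5, and partner B is `[CH:6]#[C:8]OC`, which bears C6 and C8.

I read the atoms off the drawing. N2 is the azide nitrogen joined to the aryl ring. N5 is the middle nitrogen. N1 is the terminal nitrogen. C8 carries the methoxy group. C6 carries the hydrogen. Two bonds form, N2-C6 and N1-C8. The drawn product holds a five-membered ring, with the aryl ring on one nitrogen and the methoxy group on a carbon. So the methoxy carbon ends up joined to the terminal nitrogen, and the other alkyne carbon ends up joined to the nitrogen with the aryl ring.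

What did the forecaster make of this? The forecaster thought the methoxy group on C8 was a strong donor. It reasoned that the alkyne would then be the electron-rich partner and the aryl azide the electrophilic one. It argued that orbital coefficients would pair N1 with C6. The drawing pairs N1 with C8. The forecaster judged that orientation the less favoured one. It also judged the alkyne only modestly activated. So it expected a barrier typical of an uncatalysed addition of an azide to an alkyne. The forecaster reasoned that N1 was the more reactive end of the azide. It expected N1-C8 to run ahead and to be shorter than N2-C6 at the transition state. The forecaster assumed that a ring-forming step with such a barrier would lie roughly midway along the path. It therefore expected a central transition state.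

Now I open the calculation. Geometry comes before energy, and I take the forming bonds one at a time.

The optimised saddle point has N2-C6 measuring 2.21 Å at the transition state. The forecast of 2.30 Å for N2-C6 is 0.09 Å longer than the calculated value and counts as a hit.

The calculation also shows N1-C8 measuring 2.25 Å. The forecast of 2.15 Å for N1-C8 is 0.10 Å shorter than the calculated value and counts as a hit.

I set the two side by side. N2-C6 at the transition state, 2.21 Å, is shorter than N1-C8, 2.25 Å. Then I look at the finished ring, which has N2-C6 measuring 1.37 Å at the product end of the path and N1-C8 measuring 1.36 Å.

Now the energy, and I split it before I read it. Unless the sentence names something else, read every energy as electronic energy at B3LYP-D3(BJ)/def2-TZVP on geometries from B3LYP-D3(BJ)/def2-SVP in the gas phase and every barrier as measured from the complex of the two partners. The distorted partners are the place to begin. The electronic distortion energy of partner A at B3LYP-D3(BJ)/def2-SVP in the gas phase, 17.5 kcal/mol, is larger than that of partner B, 10.8 kcal/mol. I bring the two distorted partners back into contact and do the bookkeeping. The 17.5 kcal/mol of electronic energy to distort partner A, the 10.8 kcal/mol of electronic energy to distort partner B and the electronic interaction energy of -12.7 kcal/mol between them add up to the barrier of 15.6 kcal/mol in electronic energy above the separated molecules at B3LYP-D3(BJ)/def2-SVP in the gas phase.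

The height I still need is a barrier of 23.0 kcal/mol in electronic energy above the complex of the two partners at B3LYP-D3(BJ)/def2-TZVP//B3LYP-D3(BJ)/def2-SVP in the gas phase. The blind forecast of 23.5 kcal/mol for the barrier in electronic energy above the complex of the two partners at B3LYP-D3(BJ)/def2-TZVP//B3LYP-D3(BJ)/def2-SVP in the gas phase lies 0.5 kcal/mol over the calculated value and counts as a hit.

For the step as a whole I note a reaction energy that comes to -68.1 kcal/mol in electronic energy between the minima at the two ends of the path at B3LYP-D3(BJ)/def2-TZVP//B3LYP-D3(BJ)/def2-SVP in the gas phase.

One question remains: what does the saddle point look like? By bond order is meant the Wiberg bond order in the IAO basis, by charge the IAO charge, at B3LYP-D3(BJ)/def2-SVP. I read an N2-C6 bond order of 0.26 at the transition state and an N1-C8 bond order of 0.26. The azide and the alkyne carry an N5-N1 bond order of 2.12 and a C6-C8 bond order of 2.42.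

I check the charges at the ends of one forming bond. N2 shows a charge of -0.24 e on N2 at the reactant end of the path and a charge of -0.16 e on N2 at the transition state. C6 shows a charge of -0.34 e on C6 at the reactant end of the path and a charge of -0.27 e on C6 at the transition state.

Next, the course of the path. The path has a single stage. Along the path N2-C6 and N1-C8 change together. The saddle point has a synchronicity of 0.97 at the transition state. At the transition state, N2-C6 and N1-C8 are about equally far along.

I commit to the last reading. N2-C6 stands at 21% of its change in bond order at the transition state, and N1-C8 stands at 20% of its change in bond order. The two forming bonds have made 21% of their change in bond order on average. The blind forecast that the transition state would be central does not hold: the saddle point is early.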